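Look first at what sits around the reacting atoms in `[H]/N=[C:7](/[NH:9]CN)[CH:2](C)O`. C2 is a carbon that bears a methyl group, a hydroxyl group and one hydrogen of its own, and it is bonded to C7. C7 is the amidine carbon, doubly bonded to an imine nitrogen on one side and singly bonded to N9 on the other. N9 bears H9 and an aminomethyl group. What has to change to give `C[CH2:2]O` and `N=[C:7]=[N:9]CN`? C2-C7 breaks, N9-H9 breaks, and C2-H9 forms. In the second product C7 is doubly bonded to both nitrogens. The reacting atoms C2, C7, N9 and H9 close a ring of four atoms at the saddle point.

What would you guess from the drawing alone? The forecaster reasoned that a hydrogen transfer in so small a ring would be geometrically awkward and poorly matched in its orbitals, so that the barrier should be large. It thought that the second nitrogen on C7 would help the new cumulated system and would bring the barrier down somewhat. The forecaster expected a product-like saddle point, with the carbon-carbon bond stretched a long distance and H9 sitting between N9 and C2. It judged that the carbon-carbon cleavage would be further along in bond order than the formation of the new bond to hydrogen.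

Bond orders (Wiberg, IAO basis) and IAO charges are ours, at B3LYP-D3(BJ)/def2-SVP on the geometries of the RGD1 data set. The saddle point and the energies are that set's own: electronic energies at B3LYP-D3/TZVP in the gas phase, each side as the set optimised it, each molecule on its own. The set assigned the saddle point to this reaction with a trained classifier, and it reports no path followed from it at a DFT level.

Now to the geometry of the four-membered ring. The optimised saddle point has C2-H9 at 1.47 Å and N9-H9 at 1.26 Å and C2-C7 at 2.17 Å at the transition state. On the new bond to hydrogen: the forecast of 1.45 Å for C2-H9 is 0.02 Å shorter than the calculated value and counts as a hit. The forecast of 2.15 Å for C2-C7 is 0.02 Å shorter than the calculated value and counts as a hit.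

How far has each bond come? Lengths do not say that directly, and bond orders do. In the calculation, C2-C7 stands at 66% of its change in bond order, and N9-H9 stands at 50% of its change in bond order. For the pair that you were asked to weigh against each other, the forecast that C2-C7 would be further along than C2-H9 at the transition state holds: at the transition state, C2-C7 is further along than C2-H9; by the shares of their change, 66% for C2-C7 and 31% for C2-H9. What about the remaining side of the ring, which is drawn single in the reactant and double in the product? There you find N9-C7 with a bond order of 1.50 at the transition state. And where does the saddle point stand as a whole? The three forming and breaking bonds have made 49% of their change in bond order on average, and this is a central transition state.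

Only now the energies. How high is the climb? The data set has a 96.2 kcal/mol barrier above the reactant. As to the height, the blind forecast of 60.0 kcal/mol for the barrier lies 36.2 kcal/mol under the calculated value. How do the two sides compare? The calculation arrives at a reaction energy that comes to 20.8 kcal/mol. For the back reaction, ethanol adding to the carbodiimide, that leaves a reverse barrier of 75.4 kcal/mol above the separate products.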